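In `C[SiH:7](C)[CH2:1]/[CH:6]=[CH:5]/C1OCCO1>>C[SiH:7](C)[C@H:5](C1OCCO1)[CH:6]=[CH2:1]` one bond has to be made, Si7-C5, and one has to be broken, Si7-C1. Both bonds end at the same silicon atom, Si7, which bears two methyl groups and one hydrogen in reactant and product alike. Its fourth bond is the one that changes partner: in the reactant it goes to C1, in the product to C5. Between these two carbons stands C6, so the chain C1, C6, C5 has three members, and the dimethylsilyl group passes from one end of an allyl unit to the other.

The double bond has to change place as well. In the reactant C6-C5 is the double bond and C1 is a methylene carbon bonded to silicon; in the product C1-C6 is the double bond, and C1 is the terminal methylene of a vinyl group. No hydrogen changes place: C1 keeps its two, and C6 and C5 keep one each. Reactant and product are therefore isomers.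

C5 also carries the dioxolane ring, a five-membered ring of three carbons and two oxygens, attached through the carbon that stands between the two oxygens. That ring stands on C5 in both structures, and none of its own bonds changes. The bonding at C5 itself does change. In the reactant C5 is a doubly bonded carbon with one hydrogen and the ring. In the product it is a saturated carbon with four different neighbours, namely Si7, C6, the ring carbon and a hydrogen, and so the product has a stereocentre at C5, drawn as one configuration.

Energies are electronic, at B3LYP-D3(BJ)/def2-SVP; the barrier is counted from the minimum at the reactant end of the path; each number in a solvent rests on single points at the gas-phase geometries and is set against the gas phase; 0.5 kcal/mol or less counts as about the same. For the passage of Si7 from C1 to C5, the calculation finds a barrier of 49.3 kcal/mol in the gas phase. The conductor-like model lowers the barrier by 0.7 kcal/mol in acetonitrile and lowers it by 0.4 kcal/mol in toluene: the second counts as about the same as in the gas phase. SMD lowers the barrier by 0.4 kcal/mol in acetonitrile and raises it by 0.1 kcal/mol in toluene: both count as about the same as in the gas phase. For each solvent the two continuum models, the conductor-like one and SMD, give barriers within 0.5 kcal/mol of each other. By charge is meant the IAO charge. The labelled atoms are, as drawn, Si7 of the dimethylsilyl group and the carbons C1, C6 and C5 of the allyl chain; at them Si7-C5 forms, Si7-C1 breaks, C1-C6 rises to a double bond and C6-C5 drops to a single bond. At the transition state the labelled atoms bear 0.16 e more charge, signs aside, than at the reactant end of the path. Take 100 steps computed alike whose labelled atoms bear over 0.10 e more charge, signs aside, at the transition state: acetonitrile in the conductor-like model lowers the barrier in 62 of them, leaves it about the same in 21 and raises it in 17; this step is among the 62 with the lower barrier; in SMD acetonitrile leaves this step's barrier about the same.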